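`C[C@@H:9](c1ccoc1)[OH:1].C1CC[C:4](=[O:8])C1`

H9-C4 and H1-O8 have to be made, and H9-C9 and O1-H1 have to be broken, in this reaction: `C[C@@H:9](c1ccoc1)[OH:1].C1CC[C:4](=[O:8])C1>>C[C:9](c1ccoc1)=[O:1].C1CC[CH:4]([OH:8])C1`. As drawn, from left to right, this step is an uncatalysed transfer of two hydrogens from an alcohol to a carbonyl group. The alcohol `C[C@H:9]([OH:1])c1ccoc1` has four different partners on its reacting carbon C9: a methyl group, a furan ring, the hydroxyl oxygen O1 and H9. O1 carries H1. The ketone `[O:8]=[C:4]1CCCC1` is cyclopentanone, with its carbonyl carbon C4 in a five-membered ring of carbons and double-bonded to O8. H9 passes from C9 to C4, and H1 passes from O1 to O8. C9-O1 rises to a double bond, and C4-O8 drops to a single bond. The products are the ketone `C[C:9](=[O:1])c1ccoc1`, where C9 has the methyl group, the furan ring and O1 as its three partners, and cyclopentanol `[OH:8][CH:4]1CCCC1`, where C4 holds the former H9 and O8 holds the former H1. The stereocentre drawn at C9 in the starting alcohol is absent from `CC(=O)c1ccoc1`. Barriers are told in electronic energy, at B3LYP-D3(BJ)/def2-SVP; the structures are the gas-phase ones throughout, and a solvent model is laid on them in single-point calculations; barriers are heights above the separated molecules. This step has a barrier of 18.5 kcal/mol in the gas phase and one of 20.8 kcal/mol in a conductor-like polarizable continuum model of acetonitrile: a change of +2.3 kcal/mol. Among the steps counted for the class, 249 in all, a median shift of +2.4 kcal/mol is found, and a span of +1.7 kcal/mol to +3.0 kcal/mol for eight of ten; this step belongs to those counted and lies within that span. When a further step of the class is taken up, the barrier in the conductor-like model of acetonitrile is estimated as the one in the gas phase plus 2.4 kcal/mol, plus or minus 0.7 kcal/mol, the span's greatest distance from the median; the margin tells how well the one medium's barrier can stand in for the other's, nothing on the continuum model's accuracy. For the step at hand, 18.5 kcal/mol plus 2.4 kcal/mol gives 20.9 kcal/mol, and the calculation in the conductor-like model of acetonitrile has 20.8 kcal/mol, and that leaves 0.1 kcal/mol, inside the margin; had nothing been added, 2.3 kcal/mol would lie between the two. With the geometries unchanged, a better level, ωB97M-V/def2-TZVP, gives this step a gas-phase barrier of 27.8 kcal/mol.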